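The groups beside the reacting atoms can be read off the step as drawn: `O=C1CC[N+:8](=[CH2:4])[N-:3]1.C1CC1[CH:7]=[CH2:6]>>O=C1CC[N:8]2[CH2:4][C@@H:7](C3CC3)[CH2:6][N:3]12`. As drawn, from left to right, this step is a 1,3-dipolar cycloaddition of an azomethine imine to an alkene. In the azomethine imine `[CH2:4]=[N+:8]1CCC(=O)[N-:3]1`, N8 carries the formal positive charge and holds a methylene end, C4, through a double bond. Its neighbour N3 carries the formal negative charge and is bonded to the carbon of a carbonyl group. N8 also holds a ring methylene group. The ring of this molecule is five-membered, made up of the two nitrogens, the carbonyl carbon and two methylene carbons. In the alkene `[CH2:6]=[CH:7]C1CC1`, C7 bears a cyclopropyl group and one hydrogen, and its double-bond partner C6 is a methylene end with no substituent. The product is `O=C1CC[N:8]2[CH2:4][C@@H:7](C3CC3)[CH2:6][N:3]12`, in which two bonds form, C4-C7 and N3-C6. C4-N8 drops to a single bond, and C7-C6 drops to a single bond. Neither nitrogen carries a formal charge in the product. Its skeleton consists of two five-membered rings that share a nitrogen-nitrogen bond. C7 is now a stereocentre, drawn with one configuration, and holds the cyclopropyl group, a hydrogen, C4 and C6. Electronic energies in the gas phase are used throughout; one set of geometries, optimised at B3LYP-D3(BJ)/def2-SVP, serves both levels; a reaction energy is the difference between the separate, relaxed molecules of the two sides. From B3LYP/def2-SVP to B3LYP-D3(BJ)/def2-SVP this step's reaction energy goes from -35.0 kcal/mol to -41.9 kcal/mol, a shift of -6.9 kcal/mol. Within the class, over 238 counted steps, the shift has its median at -8.8 kcal/mol; -10.7 kcal/mol to -7.3 kcal/mol holds eight of ten; among those counted, this step lies over that span. For a further step in this class, take 8.8 kcal/mol off its reaction energy at B3LYP/def2-SVP to estimate the one at B3LYP-D3(BJ)/def2-SVP, allowing 1.9 kcal/mol (how far that span reaches from its median); the margin is on the shift between the two levels alone, not on how accurate either level is. Applied to this step, the rule turns -35.0 kcal/mol into -43.8 kcal/mol (less 8.8 kcal/mol); the value computed at B3LYP-D3(BJ)/def2-SVP is -41.9 kcal/mol; the difference, 1.9 kcal/mol, is inside the margin; a step beyond the span's end nearer the median can still lie inside the margin, which is the span's longer side.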